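`Cl[C:2](=[CH2:3])[CH:9]=[O:7].C1C[CH:8]=[CH:6]1`

Six atoms carry all the change here: C3, C2, C9 and O7 of `Cl[C:2](=[CH2:3])[CH:9]=[O:7]`, and C8 and C6 of `C1C[CH:8]=[CH:6]1`. The aldehyde partner brings a chain of four atoms, a methylene end at C3, the chlorine-bearing carbon C2, the aldehyde carbon C9 and the oxygen O7. The cyclobutene brings its two alkene carbons. At the transition state these six reacting atoms form a ring of six.

Reading the drawn structures gives the bookkeeping. C3-C6 forms and O7-C8 forms. C3-C2 drops to a single bond, C9-O7 drops to a single bond, and C6-C8 drops to a single bond. C2-C9 rises to a double bond. The product `ClC1=CO[C@@H]2CC[C@@H]2C1` is a chlorinated oxygen-containing ring joined to the carbon ring that the cyclobutene brought along, which stays whole throughout.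

The fork lies in the approach alone. The two partners can meet in an endo or an exo arrangement, and both arrangements make the very same bonds and give the same product as drawn. That leaves a handful of questions. Do the carbon-carbon bond and the carbon-oxygen bond close to the same degree at the saddle point? How far along the way does each saddle point lie? How high is each barrier? Does the geometry tell the two approaches apart?

Start with the bonds, and with a word on the yardstick: the bond orders are of Wiberg's kind, in the IAO basis, at B3LYP-D3(BJ)/def2-SVP. The two new bonds differ in kind, one joining two carbons, the other joining oxygen to carbon. In the calculation, at the endo transition state, O7-C8 is less advanced than C3-C6. Turning to the other approach, at the exo transition state, C3-C6 is further along than O7-C8. As for where the saddle points lie, the transition state is early in both paths. Setting the optimised structures next to each other, the two paths are about the same in the C3-C6 distance, the O7-C8 distance, the share of its change in bond order that C3-C6 has made and the share of its change in bond order that O7-C8 has made, all at the transition state.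

Now the energies, and their convention comes with them: what follows is electronic energy at ωB97M-V/def2-TZVP on geometries from B3LYP-D3(BJ)/def2-SVP in the gas phase wherever nothing else is named, with each barrier counted from the separated molecules. For the heights, the calculation finds that the barrier in electronic energy above the separated molecules at ωB97M-V/def2-TZVP//B3LYP-D3(BJ)/def2-SVP in the gas phase on the endo path, 18.8 kcal/mol, and that on the exo path, 19.5 kcal/mol, are about the same. What does the ring closure give back? Counting from reactants to product, the reaction energy in electronic energy between the separate, relaxed molecules of the two sides at ωB97M-V/def2-TZVP//B3LYP-D3(BJ)/def2-SVP in the gas phase on the endo path, -37.1 kcal/mol, and that on the exo path, -37.6 kcal/mol, are about the same.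

A synthetic chemist will also ask how the heights look when the energies are taken from the method that supplied the geometries. There, the barrier in electronic energy above the separated molecules at B3LYP-D3(BJ)/def2-SVP in the gas phase on the endo path, 11.9 kcal/mol, and that on the exo path, 12.9 kcal/mol, are about the same.

That leaves the verdict on the fork. Computed side by side, the barrier in electronic energy above the separated molecules at ωB97M-V/def2-TZVP//B3LYP-D3(BJ)/def2-SVP in the gas phase of the exo path and that of the endo path lie 0.7 kcal/mol apart, which counts as about the same. On these energies, the endo path and the exo path lie too close to name a winner.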